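`CC[C:1](CC(=O)C(F)(F)F)([CH2:5]C)[S@:3](C)=[O:6]>>CC/[C:1](CC(=O)C(F)(F)F)=[CH:5]\C.C[S:3][OH:6]`

`CC[C:1](CC=O)([CH2:5]C)[S@@:3](C)=[O:6]>>CC/[C:1](CC=O)=[CH:5]\C.C[S:3][OH:6]`

Taken from left to right as drawn, each of the two reactions is a sulfoxide syn elimination.

Both reactions share one reacting core, and the labels mean the same atoms in each. On the left-hand side of each stands a single molecule, a sulfoxide. Its sulfur, S3, carries a methyl group and the oxygen O6, and it is bonded to C1, a carbon with no hydrogen of its own. C1 carries two ethyl groups, and the inner carbon of one of them is C5, which bears the hydrogen H5. The fourth bond of C1 goes to a methylene carbon that leads to a carbonyl group.

On the right-hand side of each stand two molecules: an alkene with its double bond between C1 and C5, and a small sulfur compound in which O6 carries the former H5. That sulfur compound is the same molecule in both reactions.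

The new bond is H5-O6. H5-C5 and C1-S3 are gone. C5-C1 rises to a double bond, and S3-O6 drops to a single bond.

The one group that is changed is the carbonyl group at the end of the chain, a trifluoroacetyl group in the trifluoroacetyl member and a formyl group in the formyl member. It sits on none of the atoms whose bonds change and next to none of them: the methylene carbon stands between it and C1. On the right-hand side it stands in that same place in the alkene.

Lower means further towards the negative; at 1.0 kcal/mol or less apart, two reaction energies are too close to call; the four numbers rest on the structures optimised in the gas phase; neither the kind of energy nor the level changes: each number is an electronic reaction energy at B3LYP-D3(BJ)/def2-SVP; one definition serves both members: right-hand side less left-hand side, taken between the separate, relaxed molecules of the two sides.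

The trifluoroacetyl member's reaction energy in the gas phase amounts to 12.3 kcal/mol, the formyl member's to 10.1 kcal/mol; the formyl member's reaction energy is the lower of the two, by 2.2 kcal/mol.

The trifluoroacetyl member has a reaction energy of 14.6 kcal/mol in a conductor-like polarizable continuum model of acetonitrile, the formyl member one of 11.3 kcal/mol: a difference of 3.3 kcal/mol, and the formyl member lies lower.

On paper, the formyl member's reaction forwards and the trifluoroacetyl member's backwards add up to an exchange, whose energy is the formyl member's reaction energy less the trifluoroacetyl member's.

Putting the conductor-like model of acetonitrile in place of the gas phase shifts the trifluoroacetyl member's reaction energy by +2.3 kcal/mol and the formyl member's by +1.2 kcal/mol; the difference between the two changes by 1.1 kcal/mol, from -2.2 kcal/mol to -3.3 kcal/mol.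

From 76 reactions of this class 80 pairs were formed and counted: the median shift of a reaction energy is 0.8 kcal/mol in size, the median change of a difference 0.9 kcal/mol; eight in ten differences change by 1.9 kcal/mol or less; a lower member is named in the gas phase in 46 pairs; in the conductor-like model of acetonitrile that member stays lower in 37, gives way in none, and the call is too close in 9; this pair was itself counted for the class.

If a further pair from the class is to be judged, no correction is applied: the difference in the gas phase is taken over in the conductor-like model of acetonitrile, and eight times out of ten that misses by 1.9 kcal/mol or less; of the 46 ranked pairs the ranking survives in 37; for a single reaction energy the median shift, 0.8 kcal/mol, is not above the 0.9 kcal/mol by which a difference changes; what is measured is the change of medium, not the error of the continuum model.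

This pair's own difference changes by 1.1 kcal/mol between the two settings, within the rule's 1.9 kcal/mol; the ranking is the same both times: the formyl member lies lower in the gas phase and in the conductor-like model of acetonitrile.

How often such an estimate holds was counted on some computed cases of the class; for further cases it may hold less often.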